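Question: which bonds have to be made and broken in `CC(=O)c1ccc([C-:1]([CH:6]=[CH2:3])[N+:4](C)=[CH2:8])cc1>>CC(=O)c1ccc([C:1]2=[CH:6][CH2:3][CH2:8][N:4]2C)cc1`, and what barrier does the step carry?

As drawn, from left to right, this step is a 1,5-electrocyclisation of a C-vinyl azomethine ylide.

C8-C3 has to be made: it is the one new bond as drawn, and it joins the methylene end on N4 to the terminal carbon of the vinyl group on C1. Nothing breaks as drawn. Three bonds change their order instead: N4-C8 drops to a single bond, C6-C3 drops to a single bond, and C1-C6 rises to a double bond.

The reactant `[CH2:3]=[CH:6][C-:1](c1ccc(C(C)=O)cc1)[N+:4](=[CH2:8])C` is an open chain of reacting atoms, running from C8 through N4, C1 and C6 to C3. It carries two formal charges on directly bonded atoms: N4 is positive and C1 is negative. N4 has a double bond to C8 and a single bond to C1, and it also bears a methyl group. C1 bears, beside N4 and C6, a benzene ring whose acetyl group stands para to C1. C6 carries one hydrogen and is double-bonded to C3. C3 and C8 each carry two hydrogens, and no substituent stands on either end. The atoms of the acetyl group carry no labels, and none of its bonds changes in the step.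

The product `CC(=O)c1ccc([C:1]2=[CH:6][CH2:3][CH2:8][N:4]2C)cc1` is neutral: a five-membered ring closed by C8-C3, with a double bond between C1 and C6, the methyl group on the ring nitrogen N4 and the benzene ring on C1.

Barriers from the reactant at its lowest located minimum, in electronic energy, in the gas phase, on geometries optimised at B3LYP-D3(BJ)/def2-SVP.

11.2 kcal/mol at B3LYP/def2-SVP, 11.2 kcal/mol at B3LYP-D3(BJ)/def2-SVP: this step's barrier moves by 0.0 kcal/mol between the two.

Its class, 93 steps computed alike, has a median of -0.5 kcal/mol for that change, with eight of ten from -1.0 kcal/mol to +0.1 kcal/mol: this step lies inside that span.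

The class's median move, -0.5 kcal/mol, is small: what counts on a next step of this class computed alike is the allowance: the barrier at B3LYP/def2-SVP with the median added came within 0.6 kcal/mol of the barrier at B3LYP-D3(BJ)/def2-SVP in eight of ten or more of these steps.

On this step itself 11.2 kcal/mol with the median added gives 10.7 kcal/mol, 0.5 kcal/mol from the 11.2 kcal/mol at B3LYP-D3(BJ)/def2-SVP: within that allowance; with nothing added the two barriers lie 0.0 kcal/mol apart; this step is one of the 93 steps counted.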